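`F[C:8]F.Cc1ccc([C:4]#[C:3]C(F)(F)F)cc1`

As drawn, C4 carries a benzene ring with a methyl group at the opposite position, C3 carries a trifluoromethyl group, and C8 carries two fluorines: `F[C:8]F.Cc1ccc([C:4]#[C:3]C(F)(F)F)cc1>>Cc1ccc([C:4]2=[C:3](C(F)(F)F)[C:8]2(F)F)cc1`. The step drawn here, read from left to right, is an addition of a singlet carbene to an alkyne (a cyclopropene forms). On the left stand two separate molecules. One is difluorocarbene, in which C8 is the whole carbon skeleton, with two bonds as drawn and no formal charge. The other is an alkyne, with C4 and C3 joined by a triple bond, and the benzene ring is the one ring it has. No hydrogen stands on C8, C4 or C3 on either side of the arrow. On the right stands one molecule, which holds every atom of the two on the left, five fluorines among them. Two bonds are new on that side: C8-C4 forms and C8-C3 forms. The drawing has no bond that breaks. C4-C3 drops to a double bond. The new ring in the product has three members. The product therefore has two rings, and a single bond from C4 to a carbon of the benzene ring joins them. In the product C8 has four single bonds. C4 and C3 each have one double bond and two single bonds. The carbon of the trifluoromethyl group stands outside the new ring, joined to it at C3. Electronic energies in the gas phase are used throughout; each reaction energy is taken between the separate, relaxed molecules of the two sides; one set of geometries, optimised at B3LYP-D3(BJ)/def2-SVP, serves both levels. The reaction energy of this step is -58.9 kcal/mol at B3LYP-D3(BJ)/def2-SVP, -51.1 kcal/mol at B3LYP-D3(BJ)/def2-TZVP: a shift of +7.8 kcal/mol. Among the 239 steps counted for this class, shifts run from +6.8 kcal/mol to +9.2 kcal/mol in eight cases of ten, with a median of +8.1 kcal/mol; among those counted, this step lies inside that span. Given a further step of the class, the estimate of the reaction energy at B3LYP-D3(BJ)/def2-TZVP is the value at B3LYP-D3(BJ)/def2-SVP plus 8.1 kcal/mol, with a margin of 1.3 kcal/mol, as far as that span reaches from the median; the margin is on the shift between the two levels alone, not on how accurate either level is. This step by the rule: -58.9 kcal/mol plus 8.1 kcal/mol comes to -50.8 kcal/mol; the calculation at B3LYP-D3(BJ)/def2-TZVP has -51.1 kcal/mol; the two values lie 0.3 kcal/mol apart, inside the margin.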